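Notes to self: two ring closures, kept side by side for later. The first reaction is `C[C:9](C/[CH:14]=[CH:2]\N)=[C:1]=O>>C[C:9]12C[CH:14]1[CH:2](N)[C:1]2=O` and the second reaction is `N[C:11](N[C:5](O)=[C:6](N)[NH2:3])=[O:4]>>[H]/[N:3]=[C:6](\N)[C:5]1(O)N[C:11]1(N)[OH:4]`. They are separate systems, and each is read off its own drawing.

First reaction, what goes in. It is one open chain, `C[C:9](C/[CH:14]=[CH:2]\N)=[C:1]=O`. One end is a ketene: C9 is double-bonded to C1, and C1 is double-bonded to an oxygen. C9 also carries a methyl group and a methylene group. The methylene links on to C14, C14 is double-bonded to C2, and C2 carries an amino group. The far end of the chain is an alkene with nitrogen on its terminal carbon.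

What changes. Two bonds form: C9-C14 forms and C2-C1 forms. C9-C1 drops to a single bond, and C2-C14 drops to a single bond. No bond breaks as drawn. The reacting atoms C9, C14, C2 and C1 are all carbons, and they form a ring of four at the saddle point. The product is `C[C:9]12C[CH:14]1[CH:2](N)[C:1]2=O`. It keeps the carbonyl oxygen on C1, the amino group on C2 and the methyl group on C9. As drawn it is bicyclic: a four-membered ketone ring and a three-membered carbon ring share one edge. The methylene carbon, which was a link in the chain, is now the apex of the small ring. Gone are the cumulated double bonds of the ketene and the alkene. Every hydrogen sits on the atom that held it at the start.

All barriers here stand at ωB97M-V/def2-TZVP on geometries from B3LYP-D3(BJ)/def2-SVP in the gas phase; each barrier is counted from the minimum at the reactant end of the path. A frequency calculation at B3LYP-D3(BJ)/def2-SVP gives the zero-point and thermal terms; the temperature is 298.15 K. The barrier of the first reaction, kind by kind, in kcal/mol: 36.1 (electronic energy), 35.8 (with zero-point energy), 34.9 (enthalpy), 37.4 (free energy, harmonic, 1 atm), 36.8 (free energy, low modes after Grimme, 1 M).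

Second reaction, what goes in. Again one open chain, `N[C:11](N[C:5](O)=[C:6](N)[NH2:3])=[O:4]`. One end is a urea: C11 carries an amino group, the carbonyl oxygen O4 and a linking nitrogen with one hydrogen. The linking nitrogen is bonded to C5. C5 carries a hydroxyl group and is double-bonded to C6. C6 carries two amino groups, and one of them is N3 with the hydrogen H3.

What changes. Two bonds form: C5-C11 forms and O4-H3 forms. One bond breaks: N3-H3 breaks. C5-C6 drops to a single bond, C6-N3 rises to a double bond, and C11-O4 drops to a single bond. The reacting atoms C5, C6, N3, H3, O4 and C11 form a ring of six at the saddle point. The product is `[H]/[N:3]=[C:6](\N)[C:5]1(O)N[C:11]1(N)[OH:4]`. It holds a three-membered ring of two carbons and one nitrogen. C11 now bears an amino group and a new hydroxyl group made of O4 and the former H3. C5 keeps its own hydroxyl group and hangs on to C6 by a single bond. C6 is now the carbon of an amidine, with an imine nitrogen N3 and one amino group left. Gone are the urea carbonyl and the carbon-carbon double bond.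

For the second reaction, in kcal/mol: 36.9 in electronic energy, 35.0 with zero-point energy, 33.9 as an enthalpy, 36.5 as a free energy (harmonic, 1 atm), 36.2 as a free energy (low modes after Grimme, 1 M). From 1 atm to 1 M neither free-energy barrier moves: in each reaction one species becomes one saddle point. The low modes' treatment after Grimme moves the first reaction's barrier by -0.6 and the second's by -0.3 kcal/mol in the last step, apart from the standard state.

Side by side, from the drawings alone. Alike: each starts as one open chain that closes on itself, each joins an alkene carbon to a carbonyl-type carbon, each alkene carries nitrogen, and each product contains a three-membered ring. Unlike: the ketene chain makes two carbon-carbon bonds and keeps its carbonyl group, while the urea chain makes one carbon-carbon bond and turns its carbonyl group into a hydroxyl group. The atoms at work in the ketene chain are carbons throughout; in the urea chain they include nitrogen, oxygen and a hydrogen. Bonds to hydrogen, counted off the drawings: the ketene chain has three on the methyl group, two on the methylene, one on each alkene carbon and two on the amino group. The urea chain has two on each of its three amino groups, one on the linking nitrogen and one on the hydroxyl group.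

Read off the two lists of changing bonds, one or more of the bonds that form or break in the second reaction end at a hydrogen atom, in the first reaction none does; both start from one molecule and end as one. For the ketene closure and the urea closure the calculation finds that in electronic energy and in free energy (low modes after Grimme, 1 M) alike the two barriers lie within 1.0 kcal/mol of each other. Between the all-carbon closure and the closure with a hydrogen on the move, zero-point energy shifts the second reaction's barrier by -1.9 and the first reaction's by -0.3 kcal/mol; 1.6 kcal/mol lies between the two steps, and the lower one is the second reaction's. Alongside the hydrogen count from the drawings, the first reaction has nine modes above 2,500 cm-1 in the reactant and nine at the saddle point; the second has eight and seven; in both the first count equals the number of bonds to hydrogen atoms. In the computed split for the two closures, of the two zero-point steps the modes above 2,500 cm-1 give -0.1 in the first reaction and -5.7 kcal/mol in the second, 5.6 kcal/mol apart, the lower in the second reaction; all other modes together give -0.2 in the first and +3.8 kcal/mol in the second. Hydrogen moves in the urea chain and stays put in the ketene chain; as in 79 of 100 pairs of this kind, the reaction with a hydrogen among the atoms whose bonds form or break has the lower zero-point step. The modes above 2,500 cm-1 are the stretches of the bonds to hydrogen; in the second reaction the hydrogen whose bond breaks has no such stretch at the saddle point, and that stretch's zero-point energy comes off the barrier. Placed beside its own kind, closures of a ring of four from one molecule, -0.3 kcal/mol is the first reaction's zero-point step; the 2,894 reactions from one molecule with no hydrogen among the atoms whose bonds form or break, whose changing bonds close a ring of four, have a median of -1.9, with the first tenth at -3.3 and the last at -0.8 kcal/mol: it lies above the last. The urea closure has its own reference group: the second reaction's zero-point step, -1.9 kcal/mol, lies above the last tenth of the 320 reactions from one molecule, where a hydrogen goes from nitrogen to oxygen: median -3.6, first and last tenth -4.7 and -2.2 kcal/mol.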